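Which bonds have to be made and broken in `C/[N:9]=[CH:4]/[CH:8]=[C:6](/c1ccccn1)[CH3:3]>>C[NH:9]/[CH:4]=[CH:8]\[C:6](c1ccccn1)=[CH2:3]`? H3-N9 forms and H3-C3 breaks.

As drawn, from left to right, this step is a [1,5] sigmatropic shift of hydrogen from a methyl group, cis to the imine carbon and facing the lone pair of nitrogen, to the nitrogen of a 1-azadiene, giving a dienamine.

What is the starting molecule? The reactant `C/[N:9]=[CH:4]/[CH:8]=[C:6](\[CH3:3])c1ccccn1` is an azadiene: C4-N9 and C6-C8 are drawn double, and C8-C4 is the single bond between them.

What sits at the reacting atoms? N9 bears a methyl group besides its lone pair, and C4 and C8 each bear one hydrogen. C6 bears a pyridine ring, joined through the ring carbon next to the ring nitrogen, and also the methyl group whose carbon is C3. H3 is one of the three hydrogens on C3.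

What is new in the product? In the dienamine `[CH2:3]=[C:6](/[CH:8]=[CH:4]\[NH:9]C)c1ccccn1`, N9 bears the former H3, and C3 is a methylene end. C4-N9 drops to a single bond and C8-C4 rises to a double bond, with N9 and C6 drawn cis across it. C6-C8 drops to a single bond and C3-C6 rises to a double bond.

Gas phase, electronic energies, barriers from the reactant at its lowest located minimum; the geometries come from B3LYP-D3(BJ)/def2-SVP.

The barrier of this step: 27.6 kcal/mol at B3LYP/def2-SVP; 26.7 kcal/mol at B3LYP-D3(BJ)/def2-SVP; the move, -0.9 kcal/mol.

In its class the 193 steps computed alike have a median move of -0.7 kcal/mol; the middle eight tenths reach from -1.4 kcal/mol to -0.4 kcal/mol: this step lies inside that span.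

Take the barrier at B3LYP/def2-SVP of a next step computed alike and add the median of its class; the barrier at B3LYP-D3(BJ)/def2-SVP should lie within 0.7 kcal/mol of that: among the steps counted the allowance covered eight of ten or more.

This step's own barriers, 27.6 kcal/mol at B3LYP/def2-SVP and 26.7 kcal/mol at B3LYP-D3(BJ)/def2-SVP, differ by 0.9 kcal/mol; once the median is added the distance is 0.2 kcal/mol (the sum: 26.9 kcal/mol): within the allowance.

This step belongs to the 193 steps counted.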